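`C[N-:7][N+:9]#[C:6]C(F)(F)F.COC(=O)[C:8](c1ccco1)=[O:4]`

Two bonds have to be made, C6-O4 and N7-C8, and the drawn reaction puts them on the table: `C[N-:7][N+:9]#[C:6]C(F)(F)F.COC(=O)[C:8](c1ccco1)=[O:4]>>COC(=O)[C@@:8]1(c2ccco2)[N:7](C)[N:9]=[C:6](C(F)(F)F)[O:4]1`. As drawn, from left to right, this step is a 1,3-dipolar cycloaddition of a nitrile imine to a carbonyl group. Check the drawing atom by atom before taking a word of it on trust. In `C[N-:7][N+:9]#[C:6]C(F)(F)F`, N7 carries a methyl group and a minus sign, N9 carries a plus sign, and C6, joined to N9 by a triple bond, carries the trifluoromethyl group. In `COC(=O)[C:8](=[O:4])c1ccco1`, C8 carries the methyl ester group and a furan ring, and it is joined to O4 by a double bond.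

What about breaking? No bond is drawn as broken outright. O4-C8 drops to a single bond. C6-N9 drops to a double bond. N7-N9 is drawn as a single bond on both sides. In the drawn product, `COC(=O)[C@:8]1(c2ccco2)[O:4][C:6](C(F)(F)F)=[N:9][N:7]1C`, the atoms C8, N7, N9, C6 and O4 make up a five-membered ring, and C8 now bears the ester group and the furan ring as well as its two ring bonds. The drawing shows two ends and leaves the path between them open.

From now on, here the level is B3LYP-D3(BJ)/def2-SVP in the gas phase, energies are told in electronic energy and a barrier is measured from the complex of the two partners, save where something else is named. Bond orders are Wiberg bond orders in the IAO basis.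

Where does the transition state lie, and where do C6-O4 and N7-C8 stand there? At 36% of the stretch of the path in which the bonds change, the electronic energy at B3LYP-D3(BJ)/def2-SVP in the gas phase is 10.0 kcal/mol above the complex of the two partners, with C6-O4 at 1.99 Å (bond order 0.30), N7-C8 at 2.32 Å (0.21). How high is that saddle point, then? The calculation gives a 10.0 kcal/mol barrier at B3LYP-D3(BJ)/def2-SVP in the gas phase, in electronic energy, above the complex of the two partners. Set beside it is an 11.5 kcal/mol barrier at ωB97M-V/def2-TZVP//B3LYP-D3(BJ)/def2-SVP in the gas phase, in electronic energy, above the complex of the two partners. Is that saddle point early or late, and by what yardstick? At the transition state the two forming bonds stand, on average, at 25% of their change in bond order; under 40% counts as early and over 60% as late, so it is early; the per cent of the stretch measures something else, the place on the way. The path has a single stage.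

Further along, where do C6-O4 and N7-C8 stand, and is the energy there beneath the starting complex? At 75% of the stretch of the path in which the bonds change, the electronic energy at B3LYP-D3(BJ)/def2-SVP in the gas phase is 9.7 kcal/mol below the complex of the two partners, with C6-O4 at 1.44 Å (bond order 0.91), N7-C8 at 1.94 Å (0.59). Is that all? From the point at 75% of that stretch the energy has 28.1 kcal/mol yet to fall to the minimum at the product end of the path. The step as a whole carries a -37.8 kcal/mol reaction energy at B3LYP-D3(BJ)/def2-SVP in the gas phase, in electronic energy, between the minima at the two ends of the path. With the geometries unchanged, a better level, ωB97M-V/def2-TZVP, gives this step a reaction energy of -48.6 kcal/mol.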